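In the reaction `c1ccc([C:5]#[N+:4][N-:3][C:8](c2cccnc2)=[O:1])cc1>>c1ccc(-[c:5]2[o:1][c:8](-c3cccnc3)[n:3][n:4]2)cc1`, an unsubstituted phenyl ring sits on C5, and a pyridine ring sits on C8, bound through the ring carbon meta to the pyridine nitrogen. Between these two carbons the reactant is an open chain. C5 is triply bonded to N4, which carries a formal positive charge; N4 is joined to N3, which carries a formal negative charge and bears no hydrogen; N3 is singly bonded to C8, and C8 carries O1 as a carbonyl oxygen. The molecule as a whole is neutral. C5 has two neighbours, N4 and the phenyl ring, while C8 has three: N3, O1 and the pyridine ring. The atoms that must meet are C5 and O1, the two ends of this chain, with N4, N3 and C8 lying between them. In the step as drawn, one bond forms and none breaks: C5-O1 forms and closes the chain on itself. Around the new bond, C5-N4 drops from a triple to a double bond, N3-C8 rises to a double bond and C8-O1 drops to a single bond, and the formal charges on N4 and N3 disappear. The new ring of the product has five atoms: two carbons, two nitrogens and one oxygen. O1 now bears two carbons, C5 and C8.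

36 reactions that we have computed ourselves make up a card (the numbers of one class's reactions, counted together) of this reaction's class: each is, as drawn, a ring closure of an N-acyl nitrile imine to a 1,3,4-oxadiazole; all of them start from a nitrile imine with a carbon-bound group on the nitrile carbon and an acyl, methoxycarbonyl, dimethylcarbamoyl or (methylthio)carbonyl group on the end nitrogen. All energies here are electronic, at ωB97M-V/def2-TZVP//B3LYP-D3(BJ)/def2-SVP in the gas phase, and a barrier is measured from the minimum at the reactant end of the path. From 4.8 kcal/mol to 5.7 kcal/mol run the middle eight tenths of the card's barriers; the median of all is 5.1 kcal/mol. The card's test on itself: each member is left out in turn and given the median of the others; the mean absolute error is 0.4 kcal/mol, and 100% of the estimates lie within two kcal/mol. Left out in its turn, this reaction is given 5.1 kcal/mol. Computed, this reaction's barrier comes to 5.0 kcal/mol. Held against the range that eight in ten of the card's barriers fill, this barrier lies inside it. 0.1 kcal/mol too high: so the estimate came out, a miss smaller than the card's mean error of 0.4 kcal/mol. At the saddle point, the card has C5-O1 between 2.28 Å and 2.31 Å in eight of ten reactions and estimates 2.30 Å; calculated: 2.31 Å.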